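Two bonds have to be made in `CS[c:8]1o[cH:4][cH:2][cH:7]1.COC(=O)C[CH:6]=[O:5]>>COC(=O)C[C@@H:6]1[C@@:8]2(SC)O[C@H:4]([CH:2]=[CH:7]2)[O:5]1`: C8-C6 and C4-O5. Read the labels with me. C6 and O5 are the carbon and the oxygen of the aldehyde group, C8 is the ring carbon that carries the methylthio group, and C4 is the other carbon bonded to the ring oxygen. What has to be broken? No bond has to break outright, but C6-O5 drops to a single bond. In the five-membered ring, C8-C7 drops to a single bond, C2-C4 drops to a single bond, and C7-C2 rises to a double bond.

As drawn, from left to right, this step is a hetero-Diels-Alder reaction of a diene with a heterodienophile.

At the saddle point the reacting atoms form a ring of six atoms, and the transition state is endo. Where was it found? The saddle point and the minima on both sides were optimised at B3LYP-D3(BJ)/def2-SVP, and every other level you meet today is a single point on those geometries. That leaves you with three open questions. How high is the barrier at each level? What is the reaction energy at each level? And how far does each barrier lie from the one at the geometry's own level?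

The level is B3LYP-D3(BJ)/def2-SVP in the gas phase, the energies are given in electronic energy and a barrier is counted from the separated molecules, unless something else is named.

Start at home, with the level of the geometry. The saddle point stands at a barrier of 16.9 kcal/mol in electronic energy above the separated molecules at B3LYP-D3(BJ)/def2-SVP in the gas phase. For the two sides, the calculation has a reaction energy of 1.0 kcal/mol in electronic energy between the separate, relaxed molecules of the two sides at B3LYP-D3(BJ)/def2-SVP in the gas phase.

Now keep the structures and move to M06-2X/6-31G(d). Here you read a barrier of 16.6 kcal/mol in electronic energy above the separated molecules at M06-2X/6-31G(d)//B3LYP-D3(BJ)/def2-SVP in the gas phase. The two sides stand at a reaction energy of -5.8 kcal/mol in electronic energy between the separate, relaxed molecules of the two sides at M06-2X/6-31G(d)//B3LYP-D3(BJ)/def2-SVP in the gas phase. How far is that barrier from where you started? From B3LYP-D3(BJ)/def2-SVP to M06-2X/6-31G(d)//B3LYP-D3(BJ)/def2-SVP the barrier, counted from the separated molecules, moves by 0.3 kcal/mol: the two values count as about the same; both barriers are in electronic energy in the gas phase.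

Three levels remain, and they share one functional and differ in basis set. Take ωB97X-D/def2-SVP next, whose basis set is the one you started with. The computed value is a barrier of 19.3 kcal/mol in electronic energy above the separated molecules at ωB97X-D/def2-SVP//B3LYP-D3(BJ)/def2-SVP in the gas phase. Alongside it comes a reaction energy of -2.2 kcal/mol in electronic energy between the separate, relaxed molecules of the two sides at ωB97X-D/def2-SVP//B3LYP-D3(BJ)/def2-SVP in the gas phase. And the shift? From B3LYP-D3(BJ)/def2-SVP to ωB97X-D/def2-SVP//B3LYP-D3(BJ)/def2-SVP the barrier, counted from the separated molecules, rises by 2.4 kcal/mol; both barriers are in electronic energy in the gas phase.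

Stay in the same family of basis sets and go to ωB97X-D/def2-TZVP. What do you get now? You get a barrier of 24.4 kcal/mol in electronic energy above the separated molecules at ωB97X-D/def2-TZVP//B3LYP-D3(BJ)/def2-SVP in the gas phase. The two sides come out at a reaction energy of 3.2 kcal/mol in electronic energy between the separate, relaxed molecules of the two sides at ωB97X-D/def2-TZVP//B3LYP-D3(BJ)/def2-SVP in the gas phase. Measured against home, from B3LYP-D3(BJ)/def2-SVP to ωB97X-D/def2-TZVP//B3LYP-D3(BJ)/def2-SVP the barrier, counted from the separated molecules, rises by 7.5 kcal/mol; both barriers are in electronic energy in the gas phase.

The last basis set belongs to another family. On the same structures the calculation arrives at a barrier of 21.9 kcal/mol in electronic energy above the separated molecules at ωB97X-D/6-311+G(d,p)//B3LYP-D3(BJ)/def2-SVP in the gas phase. For the reaction you have a reaction energy of 0.8 kcal/mol in electronic energy between the separate, relaxed molecules of the two sides at ωB97X-D/6-311+G(d,p)//B3LYP-D3(BJ)/def2-SVP in the gas phase. One more look at the shift, and you have the whole set: from B3LYP-D3(BJ)/def2-SVP to ωB97X-D/6-311+G(d,p)//B3LYP-D3(BJ)/def2-SVP the barrier, counted from the separated molecules, rises by 5.0 kcal/mol; both barriers are in electronic energy in the gas phase. Outside that comparison, ωB97M-V/def2-TZVP, which benchmarks usually find more accurate, gives this step a barrier of 19.9 kcal/mol and a reaction energy of -2.4 kcal/mol on the same geometries. In electronic energy the step is therefore downhill, not uphill.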